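Note to self: one saddle point, several levels. In `C/[N+:9]([O-:4])=[CH:8]/C1CC1`, N9 carries a methyl group and the oxygen O4, with a formal plus on N9 and a formal minus on O4. C8, double-bonded to N9, carries a cyclopropyl group and one hydrogen. In `COC[C:5]#[CH:3]`, the triple bond joins C5, which carries a methoxymethyl group, to C3, the terminal carbon with its hydrogen. The whole step as drawn is `C/[N+:9]([O-:4])=[CH:8]/C1CC1.COC[C:5]#[CH:3]>>COC[C:5]1=[CH:3][O:4][N:9](C)[C@@H:8]1C1CC1`.

The step drawn here, read from left to right, is a 1,3-dipolar cycloaddition of a nitrone to an alkyne.

Reading the drawing, two bonds form. C8-C5 joins the cyclopropyl-bearing carbon of the nitrone to the substituted alkyne carbon, and O4-C3 joins the oxygen to the terminal alkyne carbon. C8-N9 drops to a single bond. C5-C3 is drawn as a double bond in the product, whose formal charges are gone. There, C5, C3, O4, N9 and C8 make a ring of five atoms, with the methyl group still on N9, the cyclopropyl group on C8 and the methoxymethyl group on C5.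

The saddle point and the minima on both sides were optimised at B3LYP-D3(BJ)/def2-SVP in the gas phase; every other level is a single point on those structures. How high is the barrier at each level? And how far does each barrier lie from the one at the geometry's own level?

For the starting convention: what follows is electronic energy at B3LYP-D3(BJ)/def2-SVP in the gas phase, with each barrier counted from the separated molecules, wherever nothing else is named. The geometry's own level gives an 8.3 kcal/mol barrier at B3LYP-D3(BJ)/def2-SVP in the gas phase, in electronic energy, above the separated molecules. The first single point comes out at a 15.7 kcal/mol barrier at B3LYP/6-31G(d)//B3LYP-D3(BJ)/def2-SVP in the gas phase, in electronic energy, above the separated molecules. A second level with that same basis set arrives at a 9.6 kcal/mol barrier at M06-2X/6-31G(d)//B3LYP-D3(BJ)/def2-SVP in the gas phase, in electronic energy, above the separated molecules. The remaining level, with a basis set of its own, puts the step at a 13.0 kcal/mol barrier at ωB97M-V/def2-TZVP//B3LYP-D3(BJ)/def2-SVP in the gas phase, in electronic energy, above the separated molecules.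

Now the whole step, from the two starting molecules to the ring. The geometry's own level gives a -49.7 kcal/mol reaction energy at B3LYP-D3(BJ)/def2-SVP in the gas phase, in electronic energy, between the separate, relaxed molecules of the two sides. The single points, in the same order, give a -41.9 kcal/mol reaction energy at B3LYP/6-31G(d)//B3LYP-D3(BJ)/def2-SVP in the gas phase, in electronic energy, between the separate, relaxed molecules of the two sides, then a -55.2 kcal/mol reaction energy at M06-2X/6-31G(d)//B3LYP-D3(BJ)/def2-SVP in the gas phase, in electronic energy, between the separate, relaxed molecules of the two sides, then a -49.1 kcal/mol reaction energy at ωB97M-V/def2-TZVP//B3LYP-D3(BJ)/def2-SVP in the gas phase, in electronic energy, between the separate, relaxed molecules of the two sides.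

Back to the barrier, this time as shifts from the geometry's own level, in the same order. Going from B3LYP-D3(BJ)/def2-SVP to B3LYP/6-31G(d)//B3LYP-D3(BJ)/def2-SVP, in electronic energy in the gas phase, raises the barrier, counted from the separated molecules, by 7.4 kcal/mol. For the next level, going from B3LYP-D3(BJ)/def2-SVP to M06-2X/6-31G(d)//B3LYP-D3(BJ)/def2-SVP, in electronic energy in the gas phase, raises the barrier, counted from the separated molecules, by 1.3 kcal/mol. Finally, going from B3LYP-D3(BJ)/def2-SVP to ωB97M-V/def2-TZVP//B3LYP-D3(BJ)/def2-SVP, in electronic energy in the gas phase, raises the barrier, counted from the separated molecules, by 4.7 kcal/mol.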